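Which bonds does the step `C[N:3]1[C:9](=[O:2])[C:5](=O)[C:7](Cl)=[C:4]1c1c(F)c(F)c(F)c(F)c1F>>C/[N:3]=[C:4](\c1c(F)c(F)c(F)c(F)c1F)[C:7](Cl)=[C:5]=O.[C-:9]#[O+:2]` break, which does it change, and what does the count of molecules on its two sides say?

On the left stands `C[N:3]1[C:9](=[O:2])[C:5](=O)[C:7](Cl)=[C:4]1c1c(F)c(F)c(F)c(F)c1F`, with a methyl group on N3, a pentafluorophenyl group on C4 and a chlorine on C7. The step drawn here, read from left to right, is a loss of carbon monoxide from a pyrrole-2,3-dione to an imidoylketene. The reactant is a five-membered ring of N3, C9, C5, C7 and C4. C9 is a carbonyl carbon bearing O2 and bonded to N3 and C5, the two atoms it parts from. C5 carries the second carbonyl oxygen, and C7-C4 is drawn as the double bond of the ring. On the right stand two molecules. One is the open-chain imidoylketene `C/[N:3]=[C:4](/[C:7](Cl)=[C:5]=O)c1c(F)c(F)c(F)c(F)c1F`, whose ketene end is C5 with its oxygen. The other is carbon monoxide, `[C-:9]#[O+:2]`, made of C9 and O2, with a formal minus charge on C9 and a formal plus charge on O2. Two bonds break: N3-C9 and C9-C5. No pair of atoms that is unbonded in the reactant is bonded in the products. N3-C4 rises to a double bond, C5-C7 rises to a double bond, and C7-C4 drops to a single bond. C9-O2 rises to a triple bond. The ring opens, and C9 with O2 becomes a separate molecule.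

Throughout this class one molecule becomes two; both reaction energies are taken between the separate, relaxed molecules of the two sides, the reactant side's energy being taken off the product side's; the geometries, the harmonic frequencies and the energies all come from one level, B3LYP-D3(BJ)/def2-SVP in the gas phase; 298.15 K, every species an ideal gas at 1 atm. The electronic reaction energy of this step, 43.8 kcal/mol, becomes 27.1 kcal/mol in free energy: the correction amounts to -16.7 kcal/mol. One molecule ends as two, so vibration has turned into free motion: the entropy term alone comes to -13.5 kcal/mol; beside the entropy term stands -3.2 kcal/mol of zero-point energy and thermal enthalpy. Leaving the class aside and counting all 8,144 computed steps in which one molecule becomes two, none larger than 24 non-hydrogen atoms, the corrections have their median at -15.1 kcal/mol; -17.1 kcal/mol to -13.3 kcal/mol holds four in five; without a class to go by, the estimate is the electronic reaction energy less 15.1 kcal/mol, give or take 2.0 kcal/mol. That margin comes from the steps counted, most of which lose a small molecule, and does not hold for every class: many steps that split a molecule take off about 18 kcal/mol. In this class by itself 226 steps are counted: a median correction of -16.5 kcal/mol, with four in five from -17.0 kcal/mol to -15.8 kcal/mol; this step lies inside that range. Knowing the class sharpens the estimate: take 16.5 kcal/mol off the electronic reaction energy of a further step to reach the one in free energy, margin 0.7 kcal/mol (how far that range reaches from its median); such a margin covers the correction alone and says nothing of how accurate either reaction energy is. This step by the coarser rule: 28.7 kcal/mol, against 27.1 kcal/mol from the calculation, a gap of 1.6 kcal/mol, inside that rule's margin of 2.0 kcal/mol. With the class's median instead, 43.8 kcal/mol less 16.5 kcal/mol makes 27.3 kcal/mol, 0.2 kcal/mol away from the computed 27.1 kcal/mol, inside the class's margin of 0.7 kcal/mol; the nearer estimate is the class's. This step's electronic reaction energy is better taken from ωB97M-V/def2-TZVP, which on the same geometries gives +33.5 kcal/mol.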